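What did the forecaster have in hand, and what was kept from it? It had the two drawn molecules, the list of bonds that change, and the question; it had no energy, no length and no bond order from any calculation. For the names, partner A is `N/[N:7]=[N:5]/O`, which bears N5 and N7, and partner B is `C[N:9]=[O:1]`, which bears O1 and N9. The drawn product `C[N:9]1[O:1][N:7](N)[N:5]1O` is a saturated ring of four atoms, three nitrogens and one oxygen. To reach it, N9-N5 forms and O1-N7 forms, and the two double bonds of the starting molecules are drawn as single bonds in the ring.

Which of the two new bonds would be the more complete at the top of the climb? The forecaster reasoned that a closure of two double bonds onto each other in one even motion should be disfavoured, so that one bond would run ahead of the other. It thought that the amino group on N7 would push electron density across to N5, and, mistakenly, that the hydroxyl group on N5 would add to it; the hydroxyl in fact pushes the other way, towards N7. The forecaster pictured N9 as the electrophilic end of the nitroso group. It therefore expected N9-N5 to be the shorter contact at the transition state and O1-N7 to be the longer one.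

Where on the path would the top lie? The forecaster argued that trading two double bonds for two weak single bonds between heteroatoms in a small ring should cost energy, and that the transition state should therefore look like the ring. From the same grounds it expected the climb to be a hard one, and it committed to a figure for it.

Now the geometry has to be known. The optimised saddle point, where the reacting atoms form a ring of four atoms, has an N9-N5 distance of 1.45 Å at the transition state. On this contact, the forecast of 1.80 Å for N9-N5 came out 0.35 Å too long. What of the other closing contact? The same structure shows an O1-N7 distance of 2.06 Å. The forecast of 2.05 Å for O1-N7 came out 0.01 Å too short, which counts as a hit.

Lengths alone do not tell how much bonding is present, and a convention is needed for that: bond orders are Wiberg bond orders in the IAO basis and charges are IAO charges, at B3LYP-D3(BJ)/def2-SVP. In the calculation, N9-N5 has made 99% of its change in bond order at the transition state, and O1-N7 has made 51% of its change in bond order. Over the pair, on average the two forming bonds stand at 75% of their change in bond order. As to the place of the saddle point on the path, the blind forecast that the transition state would be late holds: this is a late transition state.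

How does the motion at the top divide between the two contacts? The saddle point carries a single imaginary frequency of 238i cm-1, and of the stretching of the two forming bonds in the imaginary mode, O1-N7 makes up 98%.

How much charge passes between the molecules? By the computed charges, partner A has given up 0.40 e of charge at the transition state.

What remains is the height, and an energy needs its convention stated: energies are given in electronic energy at M06-2X/def2-TZVP//B3LYP-D3(BJ)/def2-SVP in the gas phase, unless something else is named, and a barrier is counted from the complex of the two partners. What does bending each molecule cost? The analysis assigns 32.1 kcal/mol of electronic energy to distort partner A into its transition-state shape at B3LYP-D3(BJ)/def2-SVP in the gas phase. For the other molecule it assigns 30.4 kcal/mol of electronic energy to distort partner B into its transition-state shape at B3LYP-D3(BJ)/def2-SVP in the gas phase. Set against these stands an electronic interaction energy of -10.8 kcal/mol between the two distorted partners at the transition state at B3LYP-D3(BJ)/def2-SVP in the gas phase. Between the ends, the path has a 51.1 kcal/mol reaction energy in electronic energy between the minima at the two ends of the path at M06-2X/def2-TZVP//B3LYP-D3(BJ)/def2-SVP in the gas phase. The climb itself comes out as a barrier of 62.6 kcal/mol in electronic energy above the complex of the two partners at M06-2X/def2-TZVP//B3LYP-D3(BJ)/def2-SVP in the gas phase. For that height, the blind forecast of 33.0 kcal/mol for the barrier in electronic energy above the complex of the two partners at M06-2X/def2-TZVP//B3LYP-D3(BJ)/def2-SVP in the gas phase came out 29.6 kcal/mol too low.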